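How far has this step travelled when it reaches its transition state?

I start from the drawing: `[CH:7]#[N+:1][O-:9].C1C[C:4](=[O:3])C1>>C1C[C:4]2(C1)[O:9][N:1]=[CH:7][O:3]2`. As drawn, from left to right, this step is a 1,3-dipolar cycloaddition of a nitrile oxide to a carbonyl group. Partner A is `[CH:7]#[N+:1][O-:9]`, which bears N1, C7 and O9, and partner B is `[O:3]=[C:4]1CCC1`, which bears O3 and C4.

I read the structures before anything else. In partner A, C7 bears one hydrogen and a triple bond to N1, and N1 carries the positive formal charge. O9 sits on N1 and carries the negative one. In partner B, C4 belongs to a four-membered ring, with a methylene group on each side, and O3 is double-bonded to it.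

Now the product. Two bonds form: C7-O3 and O9-C4. O3-C4 drops to a single bond. C7-N1 is drawn triple on the left and double on the right. C4, O9, N1, C7 and O3 close a ring of five atoms, and C4 stays in the four-membered ring as well.

That leaves me with my questions. How long are the two new bonds at the transition state? The optimised structure has lengths of 1.91 Å for C7-O3 and 2.19 Å for O9-C4 at the transition state. For scale, I take a C7-O3 distance of 1.35 Å at the product end of the path and an O9-C4 distance of 1.42 Å.

Distances alone leave me short of a measure, so I move to bond orders. By bond order is meant the Wiberg bond order in the IAO basis, by charge the IAO charge, at B3LYP-D3(BJ)/def2-SVP. The new bonds carry a C7-O3 bond order of 0.35 at the transition state and an O9-C4 bond order of 0.27. Among the old bonds I find an O3-C4 bond order of 1.56, a C7-N1 bond order of 2.17 and an N1-O9 bond order of 1.33.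

Which new bond has come further? C7-O3 has made 33% of its change in bond order, and O9-C4 has made 28% of its change in bond order. I settle that with one line: C7-O3 and O9-C4 are about equally far along at the transition state. On average the two forming bonds stand at 30% of their change in bond order at the transition state. That answers my opening question: this is an early transition state. I also note that the path runs in one stage.

Which partner gives electrons to the other? The charges stand at a net charge of 0.01 e on partner A at the transition state and a net charge of -0.01 e on partner B at the transition state. I check the frontier orbitals next. The gap from the HOMO of partner A to the LUMO of partner B at B3LYP-D3(BJ)/def2-SVP, 6.8 eV, is smaller than the gap from the HOMO of partner B to the LUMO of partner A at B3LYP-D3(BJ)/def2-SVP, 7.1 eV.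

Now I turn to energy. Energies are given in electronic energy at ωB97M-V/def2-TZVP//B3LYP-D3(BJ)/def2-SVP in the gas phase, unless something else is named, and a barrier is counted from the separated molecules. How high is the climb? The calculation gives a 16.4 kcal/mol barrier in electronic energy above the separated molecules at ωB97M-V/def2-TZVP//B3LYP-D3(BJ)/def2-SVP in the gas phase.

What does it cost to bend each partner into shape? The 27.0 kcal/mol of electronic energy to distort partner A, the 5.5 kcal/mol of electronic energy to distort partner B and the electronic interaction energy of -18.1 kcal/mol between them add up to the barrier of 14.4 kcal/mol in electronic energy above the separated molecules at B3LYP-D3(BJ)/def2-SVP in the gas phase.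

Where does the step end? The ring closes with a reaction energy of -37.4 kcal/mol in electronic energy between the separate, relaxed molecules of the two sides at ωB97M-V/def2-TZVP//B3LYP-D3(BJ)/def2-SVP in the gas phase.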